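Look at what is drawn before anything else: `C/[N+:7]([CH2-:2])=[CH:6]/[C:5](C)=O` and `FC(F)(F)[C:1]#[CH:9]`. What sits on the reacting atoms? C6 carries the acetyl group through C5, N7 joins C6 to C2 and bears a methyl group, and C2 is a bare methylene end. On the alkyne, C9 carries only its hydrogen, while C1 carries the trifluoromethyl group. Now swap that group for hydroxymethyl, and you have the second partner, `OC[C:1]#[CH:9]`. Where does the change sit? Directly on C1, an atom that gains a bond. Here is the step as drawn: `C/[N+:7]([CH2-:2])=[CH:6]/[C:5](C)=O.FC(F)(F)[C:1]#[CH:9]>>C[N:7]1[CH2:2][CH:9]=[C:1](C(F)(F)F)[C@@H:6]1[C:5](C)=O`. Two bonds form, C6-C1 and C2-C9, the double bond C6-N7 drops to a single bond, and the triple bond C1-C9 ends as a double bond in the product.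

What would you expect from the structures alone? The forecaster reasoned that the ylide would feed its filled orbital into the empty orbital of the alkyne. The hydroxymethyl group was thought to leave the alkyne close to unactivated. The forecaster expected the trifluoromethyl group to withdraw strongly and to lower that empty orbital. It judged that this activation would outweigh the size of the group next to the acetyl-bearing C6. The trifluoromethyl member should therefore have the lower barrier. The forecaster guessed the size of that gap as well.

Unless something else is named, an energy here is an electronic energy at ωB97M-V/def2-TZVP on geometries from B3LYP-D3(BJ)/def2-SVP in the gas phase and a barrier is counted from the separated molecules. The blind forecast that the trifluoromethyl member would have the lower barrier holds: the barrier in electronic energy above the separated molecules at ωB97M-V/def2-TZVP//B3LYP-D3(BJ)/def2-SVP in the gas phase for the hydroxymethyl member, 4.5 kcal/mol, is higher than that for the trifluoromethyl member, 0.2 kcal/mol. Turning to the size of the gap, the blind forecast of 4.0 kcal/mol for the gap by which the trifluoromethyl member would lie below the other, both barriers taken in electronic energy above the separated molecules at ωB97M-V/def2-TZVP//B3LYP-D3(BJ)/def2-SVP in the gas phase, came out 0.3 kcal/mol too small, which counts as a hit. What does the swap do to the barrier, read from one member to the other? In the calculation, the barrier in electronic energy above the separated molecules at ωB97M-V/def2-TZVP//B3LYP-D3(BJ)/def2-SVP in the gas phase of the hydroxymethyl member lies 4.3 kcal/mol above that of the trifluoromethyl member.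

Now step inside the two transition states. By bond order is meant the Wiberg bond order in the IAO basis, at B3LYP-D3(BJ)/def2-SVP. The transition state is early in both members. Start with C6-C1, the bond at the atom that carries the changed group. The two members are about the same in the mean share of their change in bond order that the two forming bonds have made and the share of its change in bond order that C6-C1 has made, all at the transition state. Then take C2-C9, where C9 carries only its hydrogen. The share of its change in bond order that C2-C9 has made at the transition state of the trifluoromethyl member, 22%, is smaller than that at the transition state of the hydroxymethyl member, 29%. How evenly do the two new bonds change? The synchronicity at the transition state of the hydroxymethyl member, 0.76, is smaller than that at the transition state of the trifluoromethyl member, 0.86. And where does the step end, once the ring has closed? The reaction energy in electronic energy between the separate, relaxed molecules of the two sides at ωB97M-V/def2-TZVP//B3LYP-D3(BJ)/def2-SVP in the gas phase for the trifluoromethyl member, -78.0 kcal/mol, is lower than that for the hydroxymethyl member, -75.7 kcal/mol. Last, you have one more pair of barriers to set side by side: the barrier in electronic energy above the separated molecules at B3LYP-D3(BJ)/def2-SVP in the gas phase for the trifluoromethyl member, -3.8 kcal/mol, is lower than that for the hydroxymethyl member, 1.0 kcal/mol.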